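Let us begin with what sits on the reacting atoms in this reaction: `[BH3-:7][NH3+:1].CC(C)(C)C[CH:9]=[O:4]>>[BH2:7][NH2:1].CC(C)(C)C[CH2:9][OH:4]`. What do you have on the left? One partner is ammonia borane, with B7 and N1 joined to each other. The boron carries three hydrogens, H7 among them, and the nitrogen carries three, H1 among them. As drawn, the boron bears a formal negative charge and the nitrogen a formal positive one.

And the other partner? It is an aldehyde. C9 carries one hydrogen and a double bond to O4, and its remaining bond goes to a methylene group. That methylene group bears a tert-butyl group, so the tert-butyl group stands one carbon away from the reacting carbon. O4 has C9 as its only neighbour.

Now read the right-hand side. There you find `[BH2:7][NH2:1]`, with two hydrogens on B7, two on N1 and neither formal charge left. Beside it stands the alcohol `CC(C)(C)C[CH2:9][OH:4]`, where C9 has two hydrogens and O4 has one.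

Where has each hydrogen gone? H7 has passed from B7 to C9, and H1 has passed from N1 to O4. So the boron end of one partner serves the carbon of the other, and the nitrogen end serves the oxygen. C9 goes from three neighbours to four, and O4 goes from one neighbour to two. Neither the methylene group nor the tert-butyl group has any bond that changes. You can count two bonds that break and two that form, all in the same step.

So how high is the saddle point of this step?

Energies are electronic, at B3LYP-D3(BJ)/def2-SVP; the barrier is counted from the complex of the two partners; each number in a solvent rests on single points at the gas-phase geometries and is set against the gas phase; 0.5 kcal/mol or less counts as about the same. The calculation finds a barrier of 12.3 kcal/mol in the gas phase. For acetonitrile, the conductor-like model raises the barrier by 3.4 kcal/mol; SMD raises it by 4.6 kcal/mol. For toluene, the conductor-like model raises the barrier by 1.8 kcal/mol; SMD raises it by 2.0 kcal/mol. In the conductor-like model the barrier comes out 1.6 kcal/mol higher in acetonitrile than in toluene. By charge is meant the IAO charge. The named atoms are B7 and N1 of ammonia borane with their hydrogens H7 and H1, and C9 and O4 of the aldehyde group: B7-H7 and H1-N1 break, H7-C9 and H1-O4 form, and C9-O4 drops to a single bond. Signs aside, the named atoms bear about as much charge at the transition state as at the reactant end of the path. In every 100 steps computed alike whose named atoms bear about as much charge, signs aside, at the transition state, acetonitrile in the conductor-like model lowers the barrier in 48, raises it in 17 and leaves it about the same in 35: this step belongs to the 17 with the higher barrier; in SMD acetonitrile raises this step's barrier.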